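`C[c:2]1[n:4][n:9][n:5](-c2ccc(-c3ccccc3)cc2)[n:7]1`

A methyl group sits on C2 and an aryl group on N5 of the labelled tetrazole `C[c:2]1[n:4][n:9][n:5](-c2ccc(-c3ccccc3)cc2)[n:7]1`. The aryl group is a benzene ring joined to N5 through one of its carbon atoms, and it carries a phenyl ring at the position para to that carbon. The tetrazole is a five-membered ring of four nitrogen atoms and one carbon atom. These two groups are the only substituents on it: N4, N7 and N9 bear neither a group nor a hydrogen. Going round the ring, C2 is bonded to N4 and N7, N4 to N9, N9 to N5, and N5 back to N7. N7 thus stands between the two substituted ring atoms, next to the carbon with the methyl group and to the nitrogen with the aryl group. N4 and N9 form the unsubstituted part of the ring, with N4 next to C2 and N9 next to N5.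

The reaction as drawn is `C[c:2]1[n:4][n:9][n:5](-c2ccc(-c3ccccc3)cc2)[n:7]1>>C[C:2]#[N+:7][N-:5]c1ccc(-c2ccccc2)cc1.[N:4]#[N:9]`. As drawn, from left to right, this step is a loss of dinitrogen from a 2,5-disubstituted tetrazole to a nitrile imine.

Two bonds break in this step, C2-N4 and N5-N9. They are the two ring bonds that tie the pair of N4 and N9 to the rest of the ring. That pair leaves as `[N:4]#[N:9]`, in which N9-N4 is drawn as a triple bond. The other ring atoms stay connected as the open chain `C[C:2]#[N+:7][N-:5]c1ccc(-c2ccccc2)cc1`, with C2, N7 and N5 in a row. The step forms no bond between atoms that were unbonded in the reactant, and one molecule becomes two. C2-N7 is a ring bond in the reactant and is drawn as a triple bond in the chain. The methyl group stays on C2 and the aryl group stays on N5, so these groups stand at the two ends of the chain. The bonds that attach them remain intact as drawn. The tetrazole is drawn with no formal charges, whereas the chain is drawn with a formal positive charge on N7 and a formal negative charge on N5.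

Counted from the minimum at the reactant end of the path, the energies are electronic, at B3LYP-D3(BJ)/def2-SVP in the gas phase; how far a bond has come is measured by the share made of its change in Wiberg bond order from end to end of the path. The step has a barrier of 39.0 kcal/mol and a reaction energy of +18.4 kcal/mol. At the saddle point C2-N4 measures 1.78 Å (bond order 0.54) and N5-N9 measures 2.19 Å (bond order 0.31). 68%: so far, on the mean, the two breaking bonds have come at the saddle point; over 74 steps of the class, computed alike, the median is 68%, and the middle eight tenths run from 67% to 71%: this step lies at that median. Of these steps the half with a reaction energy of +20.4 kcal/mol or under has its saddle points at a median of 68%, the other half at 69%: within a point of each other: in this class the two halves do not part; this step is of the less uphill half. Beside two other classes computed alike, from the most downhill on, each with its median reaction energy and the median of how far the bonds have come at its saddle points: 205 steps of the kind a 1,3-dipolar cycloaddition of a nitrile sulfide to an alkyne: -75.4 kcal/mol, 18%; 36 steps of the kind a transfer of two hydrogens from an amine borane to an imine: -19.1 kcal/mol, 38%; this step's own class, 74 steps: +20.4 kcal/mol, 68%. Eight of ten or more of the steps of this step's class keep within 3 points of its median; allow for as much on a next step of the class.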